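`COc1ccc([C:9]#[N+:2][S-:1])cc1.C[C:8]1=[CH:4]C1`

Start with what sits on the reacting atoms. C9 carries the para-methoxyphenyl group and is joined through N2 to the terminal S1. The other molecule is a three-membered ring with a double bond in it. C8 at one end of that double bond carries a methyl group, and C4 at the other end carries one hydrogen. As drawn, the reaction is `COc1ccc([C:9]#[N+:2][S-:1])cc1.C[C:8]1=[CH:4]C1>>COc1ccc([C:9]2=[N:2][S:1][C@@H:4]3C[C@:8]23C)cc1`.

As drawn, from left to right, this step is a 1,3-dipolar cycloaddition of a nitrile sulfide to an alkene.

C9-C8 and S1-C4 are the new bonds. C8-C4 drops to a single bond, and C9-N2 drops to a double bond. The product has a five-membered ring fused to a three-membered ring.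

From these structures the forecaster reasoned that opening the tight ring double bond would release stored energy. It expected the fragile dipole to gain as well by ending up in a closed ring with a carbon-nitrogen double bond conjugated to the aryl group. The forecaster argued that these gains would add up in the reaction energy. On the climb, the forecaster thought that the reactive ring alkene would lower the activation an ordinary alkene needs.

To put energies on this, energies are given in electronic energy at ωB97M-V/def2-TZVP//B3LYP-D3(BJ)/def2-SVP in the gas phase, unless something else is named, and a barrier is counted from the separated molecules. The calculation finds a 7.2 kcal/mol barrier in electronic energy above the separated molecules at ωB97M-V/def2-TZVP//B3LYP-D3(BJ)/def2-SVP in the gas phase. The blind forecast of 9.0 kcal/mol for the barrier in electronic energy above the separated molecules at ωB97M-V/def2-TZVP//B3LYP-D3(BJ)/def2-SVP in the gas phase came out 1.8 kcal/mol too high, which counts as a hit.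

That is only one way to quote this saddle point. Next in line is a 7.9 kcal/mol barrier in electronic energy with zero-point energy above the separated molecules at ωB97M-V/def2-TZVP//B3LYP-D3(BJ)/def2-SVP in the gas phase. After that comes a 7.6 kcal/mol barrier in enthalpy above the separated molecules at ωB97M-V/def2-TZVP//B3LYP-D3(BJ)/def2-SVP in the gas phase.

The next quantity is the one that enters a rate expression: the climb to the saddle point with heat and disorder both counted. Here the same saddle point stands at a 20.4 kcal/mol barrier in free energy (harmonic, 1 atm) above the separated molecules at ωB97M-V/def2-TZVP//B3LYP-D3(BJ)/def2-SVP in the gas phase. Another handling of the low modes gives a 21.1 kcal/mol barrier in free energy (low modes after Grimme, 1 atm) above the separated molecules at ωB97M-V/def2-TZVP//B3LYP-D3(BJ)/def2-SVP in the gas phase. A switch of standard state brings an 18.5 kcal/mol barrier in free energy (harmonic, 1 M) above the separated molecules at ωB97M-V/def2-TZVP//B3LYP-D3(BJ)/def2-SVP in the gas phase. With both switches the figure is a 19.2 kcal/mol barrier in free energy (low modes after Grimme, 1 M) above the separated molecules at ωB97M-V/def2-TZVP//B3LYP-D3(BJ)/def2-SVP in the gas phase.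

The method can be swapped as well, on unchanged structures. Turning to that, the barrier in electronic energy above the separated molecules in the gas phase, always with the saddle point and the minima on both sides as optimised at B3LYP-D3(BJ)/def2-SVP, comes to 3.3 kcal/mol at B3LYP-D3(BJ)/def2-SVP, 13.0 kcal/mol at B3LYP/6-31G(d), 7.2 kcal/mol at M06-2X/6-31G(d), 5.1 kcal/mol at PBE0-D3(BJ)/def2-TZVP and 7.2 kcal/mol at ωB97M-V/def2-TZVP. Measured from the geometry's own level, going from B3LYP-D3(BJ)/def2-SVP to B3LYP/6-31G(d)//B3LYP-D3(BJ)/def2-SVP, in electronic energy in the gas phase, raises the barrier, counted from the separated molecules, by 9.6 kcal/mol. Likewise, going from B3LYP-D3(BJ)/def2-SVP to M06-2X/6-31G(d)//B3LYP-D3(BJ)/def2-SVP, in electronic energy in the gas phase, raises the barrier, counted from the separated molecules, by 3.8 kcal/mol. In the same way, going from B3LYP-D3(BJ)/def2-SVP to PBE0-D3(BJ)/def2-TZVP//B3LYP-D3(BJ)/def2-SVP, in electronic energy in the gas phase, raises the barrier, counted from the separated molecules, by 1.8 kcal/mol.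

Now to where the step leads. The step ends in a reaction energy of -69.3 kcal/mol in electronic energy between the minima at the two ends of the path at ωB97M-V/def2-TZVP//B3LYP-D3(BJ)/def2-SVP in the gas phase. The path also shows a reaction energy of -59.0 kcal/mol in electronic energy between the minima at the two ends of the path at B3LYP-D3(BJ)/def2-SVP in the gas phase. The two sides show a reaction energy of -75.0 kcal/mol in electronic energy between the separate, relaxed molecules of the two sides at ωB97M-V/def2-TZVP//B3LYP-D3(BJ)/def2-SVP in the gas phase. The blind forecast of -68.0 kcal/mol for the reaction energy in electronic energy between the separate, relaxed molecules of the two sides at ωB97M-V/def2-TZVP//B3LYP-D3(BJ)/def2-SVP in the gas phase came out 7.0 kcal/mol too high.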